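The bonds to break in `C[C:1]1=[C:5](c2ccccc2F)[O:10][C:8](=[O:9])[C:6]1=[O:3]>>C[C:1]([C:5](c1ccccc1F)=[O:10])=[C:6]=[O:3].[C-:8]#[O+:9]` are O10-C8 and C8-C6; every other change is a change of bond order between atoms already joined. The step drawn here, read from left to right, is a loss of carbon monoxide from a furan-2,3-dione to an alpha-oxoketene.

The reactant is a five-membered ring of C1, C5, O10, C8 and C6. C1 carries a methyl group and is double-bonded to C5 inside the ring. C5 carries the aryl group, a phenyl ring with fluorine on the carbon ortho to the point of attachment, and is also bonded to the ring oxygen O10. O10 links on to C8, a carbonyl carbon whose oxygen is O9. C8 is bonded to C6, another carbonyl carbon whose oxygen is O3, and C6 closes the ring back to C1. C8 holds two ring bonds, one to O10 and one to C6, and these are the two that break, so C8 and O9 leave as a unit and the five-membered ring is gone.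

O10 ends up bonded to C5 alone: O10-C5 rises to a double bond, and C5 is now a ketone carbon bearing the aryl group. C1-C5 drops to a single bond. C6-C1 rises to a double bond, which makes C6 the central carbon of a ketene unit, doubly bonded to both C1 and O3, while C1 keeps its methyl group. C6-O3 is drawn double on both sides of the arrow. C8-O9 rises to a triple bond in free carbon monoxide, drawn with a formal negative charge on C8 and a formal positive charge on O9.

B3LYP-D3(BJ)/def2-SVP, gas phase, for energies, geometries and harmonic frequencies alike; in this class one molecule passes through the saddle point, and both barriers count from the reactant at its lowest located minimum. Added here is the change in zero-point energy, the energy that a molecule's vibrations keep even at absolute zero. A correction of -2.9 kcal/mol leads from 34.0 kcal/mol in electronic energy to 31.1 kcal/mol with zero-point energy. In the 313 reactions counted for this class the median correction is -2.8 kcal/mol, four in five from -3.0 kcal/mol to -2.5 kcal/mol. For a further reaction of the class: its electronic barrier less 2.8 kcal/mol, margin 0.3 kcal/mol: enough in at least four of five counted reactions. For this reaction the median correction gives 31.2 kcal/mol, the computed barrier 31.1 kcal/mol: a gap of 0.1 kcal/mol, inside the margin.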